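In `Fc1cc(F)cc([C:6]2=[C:1](Cl)[CH2:3][C:2](=[O:8])[CH2:5]2)c1>>[O+:8]#[C-:2].Fc1cc(F)cc([C:6]([C:1](Cl)=[CH2:3])=[CH2:5])c1`, the bonds to be broken are C3-C2 and C5-C2, and no bond forms between atoms that were apart in the reactant. The reactant is a cyclic ketone with a five-membered ring. Its carbonyl carbon, C2, carries O8 by a double bond and stands between two methylene carbons, C3 and C5. The remaining two ring atoms, C1 and C6, are joined by the ring's carbon-carbon double bond. C1 is bonded to C3 and bears a chlorine atom; C6 is bonded to C5 and bears a phenyl ring with two fluorine atoms, each meta to the bond to C6. No atom of the reactant carries a formal charge. With both of its ring bonds gone, C2 leaves the ring with O8 as carbon monoxide, and C2-O8 rises to a triple bond; this small product is drawn with a positive charge on O8 and a negative charge on C2. The four remaining ring carbons make up an open-chain diene with C3 and C5 as its methylene ends: C3-C1 rises to a double bond, C6-C5 rises to a double bond, and C1-C6 drops to a single bond.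

The numbers of 32 reactions of our own computing, each, as drawn, a cheletropic loss of carbon monoxide from a cyclic ketone to a diene, stand together on a card (a summary in numbers, counted over reactions of one class) of this reaction's class; these reactions all start from a 3-cyclopentenone with a chloro, methoxycarbonyl, methyl, phenyl or trifluoromethyl group on one double-bond carbon and an aryl or hetaryl group on the other. From member to member of the card the group on the other double-bond carbon changes. Electronic energies throughout, at ωB97M-V/def2-TZVP//B3LYP-D3(BJ)/def2-SVP in the gas phase; barriers are measured from the minimum at the reactant end of the path. The card's median barrier is 57.3 kcal/mol, and eight of ten of its barriers lie between 55.0 kcal/mol and 58.1 kcal/mol. For a member left out, the estimate by the others' median lies 0.9 kcal/mol from its calculated barrier on the mean; it comes within two kcal/mol for 81% of the members. This reaction's own estimate, made without it, is 57.3 kcal/mol. The calculation on this reaction itself puts the barrier at 57.0 kcal/mol. This barrier lies inside the span in which eight of ten of the card's barriers lie. At 0.3 kcal/mol too high, the estimate's miss is smaller than the card's mean error of 0.9 kcal/mol. The two breaking bonds go by length on the card: the shorter of each reaction with the shorter ones, the longer with the longer; at the saddle point, for the shorter breaking bond (C5-C2 here) eight of ten of the card's reactions have 2.07 Å to 2.12 Å, the card estimates 2.09 Å, and the calculation gives 2.08 Å; for the longer breaking bond (C3-C2 here) eight of ten of the card's reactions have 2.13 Å to 2.19 Å, the card estimates 2.16 Å, and the calculation gives 2.16 Å.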